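`C=C[N:6]=[N+:9]=[N-:2].COC(=O)C[C:7]#[CH:5]>>C=C[n:6]1[n:9][n:2][c:7](CC(=O)OC)[cH:5]1`

`N#CC[N:6]=[N+:9]=[N-:2].COC(=O)C[C:7]#[CH:5]>>COC(=O)C[c:7]1[n:2][n:9][n:6](CC#N)[cH:5]1`

Taken from left to right as drawn, the one reaction is a 1,3-dipolar cycloaddition of an azide to an alkyne and so is the other.

The left-hand side of the vinyl member and of the cyanomethyl member holds the same alkyne, `[CH:5]#[C:7]CC(=O)OC`, in which the terminal carbon C5 is triple-bonded to C7 and C7 carries the side chain with the methyl ester group. Beside it stands an azide, a chain of the three nitrogen atoms N6, N9 and N2: `C=C[N:6]=[N+:9]=[N-:2]` in the vinyl member, `N#CC[N:6]=[N+:9]=[N-:2]` in the cyanomethyl member. The right-hand side of each reaction is one molecule, a triazole, whose five-membered ring holds three nitrogen atoms and two carbon atoms: `C=C[n:6]1[cH:5][c:7](CC(=O)OC)[n:2][n:9]1` and `COC(=O)C[c:7]1[cH:5][n:6](CC#N)[n:9][n:2]1`. In both members two new bonds close this ring: N6-C5 forms and N2-C7 forms, and as drawn no bond is gone. C5-C7, drawn triple on the left-hand side, and N9-N2, drawn double there, are ring bonds on the right-hand side. The one group that is changed is the substituent on N6: a vinyl group in the vinyl member, a cyanomethyl group in the cyanomethyl member. On each side of each reaction it sits directly on N6, an atom that gains a new bond. The vinyl group joins N6 through one carbon of its double bond; in the cyanomethyl group a methylene carbon stands between N6 and the cyano group.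

Two reaction energies within 1.0 kcal/mol of each other are too close to call; otherwise the more negative one is named as the lower; reactants and products keep the structures optimised at B3LYP-D3(BJ)/def2-SVP, at whichever level their energy is computed; the reaction energies compared are electronic ones, for the gas phase; for both members the reaction energy is taken between the separate, relaxed molecules of the two sides, right-hand side less left-hand side.

At M06-2X/def2-TZVP the vinyl member shows a reaction energy of -72.2 kcal/mol, the cyanomethyl member one of -73.4 kcal/mol; the difference comes to 1.2 kcal/mol, and the lower value belongs to the cyanomethyl member.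

Taken at ωB97M-V/def2-TZVP, the reaction energy is -75.5 kcal/mol in the vinyl member's case and -76.7 kcal/mol in the cyanomethyl member's, so that the cyanomethyl member lies 1.2 kcal/mol lower.

The cyanomethyl member's reaction energy less the vinyl member's equals the energy of an exchange on paper, in which the cyanomethyl member's reaction runs forwards and the vinyl member's backwards.

On going from M06-2X/def2-TZVP to ωB97M-V/def2-TZVP the reaction energy of the vinyl member shifts by -3.3 kcal/mol, the one of the cyanomethyl member by -3.3 kcal/mol: the difference stays at -1.2 kcal/mol, the same to the tenth.

For 420 pairs from 327 reactions of the class, this change of level shifts a reaction energy by 3.4 kcal/mol and the difference within a pair by 0.2 kcal/mol, median sizes; in eight pairs out of ten the difference changes by at most 0.4 kcal/mol; for the 291 pairs that can be ranked at M06-2X/def2-TZVP, the ranking at ωB97M-V/def2-TZVP is the same in 268, reversed in none and too close to call in 23; this pair was itself counted.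

For one more pair from the class, no correction is applied: the difference at M06-2X/def2-TZVP is taken over at ωB97M-V/def2-TZVP, and eight times out of ten that misses by 0.4 kcal/mol or less; the lower member stays the lower in 268 of 291 pairs that can be ranked; the 0.2 kcal/mol of a difference compares with 3.4 kcal/mol for a reaction energy on its own: at least double; what is measured is the change of level, not the error of either level.

The rule holds exactly here: the difference is the same to the tenth at both settings; the ranking is the same both times: the cyanomethyl member lies lower at M06-2X/def2-TZVP and at ωB97M-V/def2-TZVP.

How often such an estimate holds was counted on some computed cases of the class; for further cases it may hold less often.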